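The step as drawn: `CC[N:1](/[CH:2]=[N:4]/c1ccoc1)[C:5](C)=O>>CC/[N:1]=[CH:2]/[N:4](c1ccoc1)[C:5](C)=O`. The forecaster pictured the acetyl carbon partly attached to both nitrogens in passing. It reasoned that the shift should happen in a single move with the electrons staying paired.

The step drawn here, read from left to right, is a 1,3-shift of an acyl group between the two nitrogens of an amidine.

Reading the drawing is quick work. On the left, C5, the carbonyl carbon of the acetyl group, sits on N1, and N1 also carries the ethyl group and C2. C2 is doubly bonded to N4, and N4 carries the furan ring. On the right, the acetyl group sits on N4 and the double bond lies between N1 and C2. C5-N4 forms and C5-N1 breaks. N1-C2 rises to a double bond, and C2-N4 drops to a single bond. The ethyl group, the furan ring, the methyl of the acetyl group and the hydrogen on C2 all come through untouched. N1 starts with three single bonds and ends with a double bond and a single bond, and N4 makes the opposite trade.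

The two nitrogens carry different groups, and that is where the forecaster started. The forecaster argued that the ethyl group on N1 would donate electron density, while the furan ring on N4 would withdraw it by conjugation. It reasoned that N4 should be the weaker nucleophile of the two and the better leaving nitrogen. The forecaster concluded that the forward step should be somewhat uphill in energy. The geometry of the shift should still force near symmetry on the two partial bonds, and the transition state should be central. The forecaster expected both partial bonds to be stretched, with C5-N1 slightly the shorter because the aryl nitrogen would attack reluctantly.

On the cost, the forecaster judged that bending at C2 and at the acetyl carbon would make this an expensive step. It reasoned that the loss of amide conjugation on the way would add to the bill. The lone pair on N4 was thought to be already aligned for attack on the carbonyl carbon, and that would keep the cost short of prohibitive.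

Now for the calculation, and for the height of the climb. Unless something else is named, barriers are counted from the minimum at the reactant end of the path and given in electronic energy, in the gas phase, at B3LYP-D3(BJ)/def2-TZVP//B3LYP-D3(BJ)/def2-SVP. Level after level on the same structures (the saddle point and the minima on both sides, from B3LYP-D3(BJ)/def2-SVP), the barrier in electronic energy above the minimum at the reactant end of the path in the gas phase reads 38.2 kcal/mol at B3LYP-D3(BJ)/def2-SVP, 38.4 kcal/mol at B3LYP/6-31G(d), 36.9 kcal/mol at PBE0-D3(BJ)/def2-SVP, 38.2 kcal/mol at ωB97X-D/6-311+G(d,p) and 37.6 kcal/mol at B3LYP-D3(BJ)/def2-TZVP. The blind forecast of 32.0 kcal/mol for the barrier in electronic energy above the minimum at the reactant end of the path at B3LYP-D3(BJ)/def2-TZVP//B3LYP-D3(BJ)/def2-SVP in the gas phase proved 5.6 kcal/mol too low.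

The step as a whole comes to a 6.0 kcal/mol reaction energy between the minima at the two ends of the path, in electronic energy at B3LYP-D3(BJ)/def2-TZVP//B3LYP-D3(BJ)/def2-SVP in the gas phase.

Next come the surroundings. The barrier, counted from the reactant at its lowest located minimum, falls by 1.2 kcal/mol on the way from the gas phase into the SMD (solvation model based on density) continuum model of acetonitrile, at B3LYP-D3(BJ)/def2-SVP, in electronic energy. The barrier, counted from the reactant at its lowest located minimum, moves by 1.0 kcal/mol on the way from the gas phase into the SMD (solvation model based on density) continuum model of toluene, at B3LYP-D3(BJ)/def2-SVP, in electronic energy: the two values count as about the same.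

Back in the isolated molecule, what does the top of the climb look like? The saddle point carries a single imaginary frequency of 325i cm-1. C5-N4 makes up 39% of the stretching of the two forming and breaking bonds in the imaginary mode, and C5-N1 makes up 61% of the stretching of the two forming and breaking bonds in the imaginary mode.

How far have the two bonds to the acetyl carbon stretched there? On the breaking side the optimised structures have C5-N1 at 1.41 Å at the reactant end of the path and then C5-N1 at 1.81 Å at the transition state. The forecast of 1.95 Å for C5-N1 proved 0.14 Å too long, which counts as a hit.

On the forming side the path ends with C5-N4 at 1.42 Å at the product end of the path, and the saddle point has C5-N4 at 1.75 Å at the transition state. The forecast of 2.02 Å for C5-N4 proved 0.27 Å too long. The guess that C5-N1 would be the shorter of the two partial bonds did not hold: it is slightly the longer.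

Lengths give only part of the story, so the bonding comes next. The charges are IAO charges and the bond orders are of Wiberg's kind, in the IAO basis, at B3LYP-D3(BJ)/def2-SVP. The two bonds to the migrating carbon show a bond order of 0.55 for C5-N4 at the transition state and a bond order of 0.50 for C5-N1. Inside the amidine unit the calculation has a bond order of 1.51 for N1-C2 and a bond order of 1.38 for C2-N4.

The atoms in play can be followed as well. At N1 the path has a charge of -0.16 e on N1 at the reactant end of the path and then a charge of -0.24 e on N1 at the transition state. N4 shows a charge of -0.31 e on N4 at the reactant end of the path and then a charge of -0.23 e on N4 at the transition state. The acetyl carbon has a charge of 0.43 e on C5 at the reactant end of the path and then a charge of 0.45 e on C5 at the transition state.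

That leaves the question of where on the path the saddle point stands. C5-N4 has covered 51% of the way to its product bond order, and C5-N1 has covered 54% of the way to its product bond order. The two forming and breaking bonds have made 53% of their change in bond order on average, with a synchronicity of 0.97 at the transition state. The blind forecast that the transition state would be central holds: the saddle point is central.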